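`C[O:9][C:3][CH2:4]C1OCCO1`

Question: which bonds change in this step, how high is its barrier, and what does that barrier say for a next step of the same class?

C3 carries a methoxy group through O9 and is joined to C4; as drawn it has these two neighbours and no hydrogen. C4 is a methylene carbon: it bears H4, a second hydrogen and a dioxolane ring, attached through the ring carbon that stands between the two ring oxygens. The reaction as drawn is `C[O:9][C:3][CH2:4]C1OCCO1>>C[O:9]/[CH:3]=[CH:4]\C1OCCO1`. The step drawn here, read from left to right, is a 1,2-shift of hydrogen in a singlet carbene.

The dioxolane ring has five atoms, two oxygens and three carbons, with a two-carbon bridge linking the oxygens. O9 is the one oxygen bonded directly to C3, and it also bears the methyl group. The two ring oxygens stand two bonds away from C4. Neither structure has a formal charge on any atom, and reactant and product are isomers, with one molecule on each side of the arrow.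

H4 is the atom that moves. The bond H4-C4 breaks and the bond H4-C3 forms in the same step, while C4-C3 rises to a double bond. O9-C3 is drawn as a single bond on both sides. No bond of the dioxolane ring is among those that change.

New in the product is the double bond between C3 and C4. C3 now bears the former H4 and the methoxy group, C4 bears one hydrogen and the ring, and the double bond is drawn with the methoxy group and the ring on the same side.

Geometries from B3LYP-D3(BJ)/def2-SVP; on them electronic energies in the gas phase, barriers from the reactant at its lowest located minimum. The barrier of this step: 25.3 kcal/mol at B3LYP/def2-SVP; 26.6 kcal/mol at B3LYP-D3(BJ)/def2-SVP; the move, +1.3 kcal/mol. For that change the class's median is +0.3 kcal/mol over 117 steps computed alike; eight of ten lie between 0.0 kcal/mol and +1.3 kcal/mol; this step lies at the upper edge of that span. A small median move, +0.3 kcal/mol: what counts on a next step of this class computed alike is the allowance, 1.0 kcal/mol around the barrier at B3LYP/def2-SVP with the median added: it held in eight of ten or more of these steps. On this step itself 25.3 kcal/mol with the median added gives 25.6 kcal/mol, 1.0 kcal/mol from the 26.6 kcal/mol at B3LYP-D3(BJ)/def2-SVP: within that allowance; without the median added the miss is 1.3 kcal/mol; this step is one of the 117 steps counted.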